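`C[C:4]#[CH:3].C[S:7][OH:2]`

On the board we have C3-H2, C4-S7 and O2-H2, and the whole step reads `C[C:4]#[CH:3].C[S:7][OH:2]>>C[C:4](=[CH2:3])[S@:7](C)=[O:2]`. Two bonds form, C3-H2 and C4-S7, and one breaks, O2-H2. On the left, H2 is attached to O2, and S7 carries a methyl group. On the right, the former H2 stands on the terminal carbon C3, while S7 is bonded to C4, the carbon that carries the methyl group of the alkyne. O2 stays bonded to S7, and that bond goes from single to double. The triple bond C3-C4 is drawn double in the product.

The step drawn here, read from left to right, is a syn addition of a sulfenic acid to an alkyne over five centres, giving the vinyl sulfoxide.

Now let us ask what we mean by the barrier of this one saddle point. How high is it? From where do we count it? And what happens to the figure when we keep the structures and change the level?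

We need a convention for the energies, and here it is: energies are given in electronic energy at ωB97M-V/def2-TZVP//B3LYP-D3(BJ)/def2-SVP in the gas phase, unless something else is named, and a barrier is counted from the separated molecules. The calculation gives the step a barrier above the separated molecules, in electronic energy at ωB97M-V/def2-TZVP//B3LYP-D3(BJ)/def2-SVP in the gas phase that comes to 13.8 kcal/mol.

Next, the starting point. The two molecules can also meet and form a complex, and that complex offers us a second place to begin the count. From there the same saddle point has a barrier above the complex of the two partners, in electronic energy at ωB97M-V/def2-TZVP//B3LYP-D3(BJ)/def2-SVP in the gas phase that comes to 19.9 kcal/mol. We can also ask how far apart the two zeros lie on the level that produced the geometries. Counted from the complex of the two partners the barrier in electronic energy at B3LYP-D3(BJ)/def2-SVP in the gas phase is 8.5 kcal/mol higher than counted from the separated molecules. One caution: in a basis of this size each partner borrows the other's basis functions once the two are close, which lowers the complex and the transition state by a few kcal/mol against the separated molecules (basis-set superposition).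

Let us turn to the level of theory. We leave every atom where it is and change only the way the energy is evaluated. Side by side, one set of structures, the saddle point and the minima on both sides as optimised at B3LYP-D3(BJ)/def2-SVP, gives a barrier in electronic energy above the separated molecules in the gas phase of 8.0 kcal/mol at B3LYP-D3(BJ)/def2-SVP, 5.5 kcal/mol at PBE0-D3(BJ)/def2-SVP, 16.6 kcal/mol at ωB97X-D/6-311+G(d,p), 13.0 kcal/mol at ωB97X-D/def2-SVP and 13.8 kcal/mol at ωB97M-V/def2-TZVP.

Now we take each shift in turn, always against the level of the geometries. To begin with, going from B3LYP-D3(BJ)/def2-SVP to PBE0-D3(BJ)/def2-SVP//B3LYP-D3(BJ)/def2-SVP, in electronic energy in the gas phase, lowers the barrier, counted from the separated molecules, by 2.5 kcal/mol. Next, going from B3LYP-D3(BJ)/def2-SVP to ωB97X-D/def2-SVP//B3LYP-D3(BJ)/def2-SVP, in electronic energy in the gas phase, raises the barrier, counted from the separated molecules, by 5.0 kcal/mol. And for the last of the three, going from B3LYP-D3(BJ)/def2-SVP to ωB97X-D/6-311+G(d,p)//B3LYP-D3(BJ)/def2-SVP, in electronic energy in the gas phase, raises the barrier, counted from the separated molecules, by 8.6 kcal/mol.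

Where does the step lead? The step has a -23.9 kcal/mol reaction energy between the minima at the two ends of the path, in electronic energy at ωB97M-V/def2-TZVP//B3LYP-D3(BJ)/def2-SVP in the gas phase. The path has a -16.7 kcal/mol reaction energy between the minima at the two ends of the path, in electronic energy at B3LYP-D3(BJ)/def2-SVP in the gas phase.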